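How high is the barrier on this coupling step? Here is the step, from start to end: `[Pd+:2](<-[OH:5][B-:1](O)(O)[c:3]1sccc1)(<-[P:4](C1CCCCC1)(C1CCCCC1)C1CCCCC1)[c:6]1c(C2C(C(=O)OC)=C(C)NC(C)=C2C(OC)=O)[nH]cn1>>[Pd:2]([c:3]1sccc1)([c:6]1nc[nH]c1C1C(C(OC)=O)=C(NC(=C1C(=O)OC)C)C)(<-[P:4](C1CCCCC1)(C1CCCCC1)C1CCCCC1)<-[OH:5][B:1](O)O`. What happens here is an aryl transfer from boron to palladium (a transmetalation). The figures in this note have a single origin. Behind both energies and geometries stands OrbMol v2, a neural network potential. On the left, Pd2 carries O5, P4 and C6, where an imidazole ring sits with a dihydropyridine on its neighbouring carbon, that ring bearing methyl groups and methyl esters. P4 belongs to tricyclohexylphosphine. B1 carries O5, hydroxyl groups and the thiophene ring through C3. The drawing leaves it out, but C3 bridges B1 and Pd2 from the start. C3 leaves B1 for Pd2. This is one step of the cycle, from a complex treated as formed.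

The forecaster, working from the drawing alone, saw a cationic palladium centre held against an anionic boronate through O5, and judged that the charge separation in the gas phase would strongly drive the transfer. The electron-rich carbon C3 beside sulfur already leaned towards Pd2, with the face of the thienyl ring offering electrons to the metal, so little reorganisation seemed necessary. The ring of Pd2, O5, B1 and C3 was taken to be strained enough to force the bonds to change together, with the weak bond to boron stretching only a little, and that pointed to an early, low saddle point. The phosphine was expected to stay opposite C3 and somewhat weaken the new bond, while the imidazolyl group stayed opposite O5 and its dihydropyridine substituent mainly added crowding. In the product the charges were neutralised and boron became neutral and trigonal, with boric acid only weakly held through O5. The forecaster counted that weak oxygen donor and the crowded pair of carbon groups on palladium as a partial offset to a large net release of energy.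

Then came the calculation. The potential mimics ωB97M-V in def2-TZVPD. The energies come first. Gas-phase electronic energy is meant, measured from the starting form. The step takes a climb of 11.9 kcal/mol to the saddle point. The path was followed from one initial conformer. The forecast of 9.0 kcal/mol for the barrier was 2.9 kcal/mol too low. Counted from the start, the final form is 6.7 kcal/mol lower. That leaves 18.6 kcal/mol for the reverse step. For the end minus the start the guess stood at -16.0 kcal/mol, 9.3 kcal/mol too low.

Now the geometry. Pd2-C3 moves from 2.41 Å in the first minimum to 2.17 Å in the transition structure and to 2.05 Å in the second minimum. On the forming bond at the saddle point the forecaster offered 2.25 Å, which is 0.08 Å too long. C3-B1 passes from 1.65 Å in the first minimum to 1.93 Å in the transition state. The forecast of 1.85 Å for the breaking bond at the transition state lay 0.08 Å too short. Around Pd2, C3 faces P4 and O5 faces C6 at the saddle. The angle C6-Pd2-C3 is 104° in the first minimum, 93° at the transition state and 86° in the second minimum. Pd2-O5 passes from 2.16 Å in the first minimum to 2.18 Å in the transition structure. B1-O5 reads 1.48 Å at the saddle, against 1.53 Å in the first minimum and 1.40 Å in the second minimum. Pd2-C6 comes to 1.97 Å at the saddle point, against 1.97 Å in the first minimum and 1.96 Å in the second minimum.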